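Which bonds change in `[CH:5]#[N+:9][NH-:4].C[C:6](C(=O)C(F)(F)F)=[CH2:2]>>C[C@:6]1(C(=O)C(F)(F)F)[NH:4][N:9]=[CH:5][CH2:2]1`, where on the path does the transition state lie, and in what order do the bonds change?

Two bonds have to be made, C5-C2 and N4-C6. C2-C6 drops to a single bond. C5-N9 is drawn triple in `[CH:5]#[N+:9][NH-:4]` and double in `C[C@@:6]1(C(=O)C(F)(F)F)[CH2:2][CH:5]=[N:9][NH:4]1`, while N9-N4 is drawn single on both sides. In `[CH:5]#[N+:9][NH-:4]`, C5 carries a hydrogen, N9 carries the formal positive charge, and N4 carries a hydrogen and the formal negative charge. In `[CH2:2]=[C:6](C)C(=O)C(F)(F)F`, C2 is a methylene end, double-bonded to C6, and C6 carries a methyl group and a carbonyl group that bears a trifluoromethyl group. C6 keeps both groups and becomes a stereocentre in the drawn product. There the formal charges are gone, N4 keeps its hydrogen, and the ring holds five atoms: C6, N4, N9, C5 and C2.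

As drawn, from left to right, this step is a 1,3-dipolar cycloaddition of a nitrile imine to an alkene.

At the transition state the reacting atoms form a ring of five atoms, and the arrangement is s-trans: the carbonyl group on C6 has its oxygen on the side of its bond to C6 away from the double bond C2-C6.

For the energies to come, energies are given in electronic energy at B3LYP-D3(BJ)/def2-SVP in the gas phase and a barrier is counted from the complex of the two partners, unless something else is named. Likewise, by bond order is meant the Wiberg bond order in the IAO basis, by charge the IAO charge.

Where does the transition state lie? The transition state lies at 23% of the stretch of the path in which the bonds change. The atoms to watch there are C5, C2, N4 and C6, and the point at 23% of the stretch of the path in which the bonds change has an electronic energy at B3LYP-D3(BJ)/def2-SVP in the gas phase of 4.6 kcal/mol above the complex of the two partners, with 2.22 Å for C5-C2 (bond order 0.30), 2.63 Å for N4-C6 (0.13).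

How high is this saddle point? The calculation gives a 4.6 kcal/mol barrier in electronic energy above the complex of the two partners at B3LYP-D3(BJ)/def2-SVP in the gas phase. Beside this barrier stands a 7.2 kcal/mol barrier in electronic energy above the complex of the two partners at ωB97M-V/def2-TZVP//B3LYP-D3(BJ)/def2-SVP in the gas phase.

Is this transition state early or late? Early or late is judged here by the bond orders: on average the two forming bonds have come 20% of their way at the transition state (early under 40%, late over 60%), which makes it early; the place on the way, in per cent of the stretch, is a second measure.

Which of the two new bonds has come further at the transition state? At the transition state, C5-C2 is further along than N4-C6.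

Do C5-C2 and N4-C6 change together or one after the other? Along the path C5-C2 changes before N4-C6. For each bond in its own right, C5-C2 reaches half of its change at 35% of the stretch of the path in which the bonds change, and N4-C6 reaches half of its change at 64% of that stretch. The path has a single stage.

At C6, the bond to watch now is N4-C6, and the point at 74% of the stretch of the path in which the bonds change has an electronic energy at B3LYP-D3(BJ)/def2-SVP in the gas phase of 23.5 kcal/mol below the complex of the two partners, with 1.54 Å for C5-C2 (bond order 0.95), 2.09 Å for N4-C6 (0.57). The point at 74% of that stretch is not the path's end: its energy stands 26.2 kcal/mol above the minimum at the product end of the path. The step as a whole comes with a -49.7 kcal/mol reaction energy in electronic energy between the minima at the two ends of the path at B3LYP-D3(BJ)/def2-SVP in the gas phase.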